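I start at the reactant end, where every bond is still as drawn. One molecule is `C[NH:2][CH3:9]`, a nitrogen N2 that carries a hydrogen and two methyl groups, one of them C9. The other is `C/[N:3]=[CH:8]/N`, where N3 is doubly bonded to C8, N3 bears a methyl group and C8 bears an amino group. The product is `C[N:3]([C@H:8](N)[NH:2]C)[CH3:9]`.

I list the changes. C8-N2 forms. N3-C9 forms. C9-N2 breaks. C8-N3 drops to a single bond. The hydrogen stays on N2, so the methyl group is what moves. The reacting atoms N2, C8, N3 and C9 make a ring of four atoms at the transition state.

Now my questions. Do the bonds change together or one after the other? Where on the path does the transition state lie? How high is the barrier?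

I fix my terms before I walk: by bond order is meant the Wiberg bond order in the IAO basis, by charge the IAO charge. For the energies, what follows is electronic energy at B3LYP-D3(BJ)/def2-SVP in the gas phase wherever nothing else is named, with each barrier counted from the complex of the two partners.

I take the sequence as my opening question. In the calculation, along the path N3-C9 lags behind C8-N2. I ask the same of the bond to the methyl group that has to leave N2, and along the path C8-N2 changes before C9-N2.

I stop in the middle of the stretch. What I want to see there is how the nitrogen stands to C8 and whether the methyl carbon still belongs to N2. The computed path says that at 51% of the stretch of the path in which the bonds change the electronic energy at B3LYP-D3(BJ)/def2-SVP in the gas phase is 58.5 kcal/mol above the complex of the two partners, with C8-N2 at 1.57 Å (bond order 0.77), N3-C9 at 2.40 Å (0.05), C9-N2 at 1.63 Å (0.90).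

Next I look for the top. Where is it? I find that the transition state comes at 72% of the stretch of the path in which the bonds change. At that place I look at the methyl carbon between its two nitrogens: at 72% of the stretch of the path in which the bonds change the electronic energy at B3LYP-D3(BJ)/def2-SVP in the gas phase is 81.1 kcal/mol above the complex of the two partners, with C8-N2 at 1.48 Å (bond order 0.91), N3-C9 at 2.22 Å (0.42), C9-N2 at 2.00 Å (0.47). On the character of this saddle point, judged by how far the bond changes have come, the transition state is late.

That gives me the height. The step has an 81.1 kcal/mol barrier in electronic energy above the complex of the two partners at B3LYP-D3(BJ)/def2-SVP in the gas phase. A second level on the same geometry gives an 83.3 kcal/mol barrier in electronic energy above the complex of the two partners at ωB97M-V/def2-TZVP//B3LYP-D3(BJ)/def2-SVP in the gas phase.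

Is there any stop on the way, any intermediate between the two ends? By the computed profile, the path has a single stage.

I go on to the product end. Here I look at where the methyl carbon has arrived and at what remains between it and N2. Near the end, at 98% of the stretch of the path in which the bonds change the electronic energy at B3LYP-D3(BJ)/def2-SVP in the gas phase is 46.8 kcal/mol above the complex of the two partners, with C8-N2 at 1.43 Å (bond order 0.99), N3-C9 at 1.86 Å (0.89), C9-N2 at 2.35 Å (0.04).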